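Bonds to account for in `C/[N+:4]([CH2-:2])=[CH:1]/C#N.CC(=O)[C:8]#[CH:7]>>CC(=O)[C:8]1=[CH:7][C@H:1](C#N)[N:4](C)[CH2:2]1`: C1-C7 forms, C2-C8 forms, and C7-C8 goes from a triple bond as drawn to a double bond. No drawn bond breaks outright. The step drawn here, read from left to right, is a 1,3-dipolar cycloaddition of an azomethine ylide to an alkyne.

Now the partners, atom by atom, for later use. The ylide is `C/[N+:4]([CH2-:2])=[CH:1]/C#N`. N4 is the centre of it: it carries a formal plus charge, a methyl group, a single bond to C2 and a double bond to C1. C2 is a methylene end with a formal minus charge. C1 has one hydrogen and the cyano group, so the nitrile carbon is directly attached to a reacting carbon.

The alkyne is `CC(=O)[C:8]#[CH:7]`, and it is terminal. C7 is the end with one hydrogen. C8 carries the acetyl group, so a carbonyl carbon is directly attached to this reacting carbon too.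

That fixes which ends get joined. The new bond C1-C7 links the cyano-bearing carbon to the hydrogen-bearing alkyne carbon. The new bond C2-C8 links the methylene end to the acetyl-bearing alkyne carbon.

The product is `CC(=O)[C:8]1=[CH:7][C@H:1](C#N)[N:4](C)[CH2:2]1`. It contains a five-membered ring with one nitrogen and one carbon-carbon double bond. Walking round it: C8, C7, C1, N4, C2, then back to C8. Both formal charges are gone, and N4 is now a neutral amine nitrogen with three single bonds, one of them to its methyl group. C1 keeps its hydrogen and its cyano group and is drawn as a stereocentre with one defined configuration. C2 keeps both hydrogens and now stands between N4 and C8. C7 keeps its hydrogen, and C8 keeps the acetyl group, so the ketone carbonyl is attached directly to the ring double bond. The cyano group and the acetyl group are drawn unchanged on both sides of the arrow.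

At B3LYP-D3(BJ)/def2-SVP in the gas phase: electronic energies, counted from the complex of the two partners; a bond's progress is the share made of its change in Wiberg bond order between the path's two ends. This step's barrier is 4.9 kcal/mol and its reaction energy -67.0 kcal/mol. At the saddle point C1-C7 measures 2.29 Å (bond order 0.28) and C2-C8 measures 2.53 Å (bond order 0.18). There the two forming bonds have come 22% of their way on the mean; in its class, 123 steps computed alike, the median is 21% and eight of ten lie between 15% and 23%: this step lies at the upper edge of that span, within a point of its end. Up to a reaction energy of -67.2 kcal/mol, their median, these steps make up the more downhill half, with saddle points at a median of 19%; the other half at 22%: in this class the bonds have come less far at the saddle points of the more downhill steps; this step is of the less downhill half. The 87 classes computed alike, cut in three by their median reaction energies: in the most downhill third (-107.9 kcal/mol to -31.5 kcal/mol) the classes' saddle points lie at a median of 27%, in the middle third at 39%, in the third at the uphill end (-9.5 kcal/mol to +39.7 kcal/mol) at 51%; this step's class, at -67.2 kcal/mol, is of the first third; for related steps textbooks know this direction, the more downhill the earlier the saddle point, as the Hammond postulate. In this step's class the bonds have come within 6 points of the class's median in eight of ten or more of the steps: so much to allow for on a next step of the class; less far the more downhill that next step is.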